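Student: When people quote the barrier of this step, what does that number count, given that several values get quoted for one saddle point?

Tutor: Start with the drawing, `C/[N+:8]([O-:1])=[CH:9]/C1CC1.COB(OC)[C:5]#[CH:7]>>COB(OC)[C:5]1=[CH:7][O:1][N:8](C)[C@H:9]1C1CC1`. C9, the carbon end of the nitrone, carries a cyclopropyl ring and a hydrogen. N8 carries a methyl group and O1. On the other partner, C5 carries the boron with its two methoxy groups, and C7 is the terminal carbon with its hydrogen.

As drawn, from left to right, this step is a 1,3-dipolar cycloaddition of a nitrone to an alkyne.

C9-C5 forms and O1-C7 forms, C9-N8 drops to a single bond, and the reacting atoms form a ring of five atoms at the transition state.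

The forecaster reasoned that the empty orbital on boron would draw electron density out of the triple bond. The barrier should then stay beneath that of a plain terminal alkyne. The forecaster judged that a real barrier would remain. The forecaster argued that turning a triple bond into a ring double bond while forging two new bonds would be strongly downhill. The forecaster thought that closing the ring would temper this somewhat.

Now to the energies: what follows is electronic energy at ωB97M-V/def2-TZVP on geometries from B3LYP-D3(BJ)/def2-SVP in the gas phase, with each barrier counted from the separated molecules, wherever nothing else is named. The climb comes out as a barrier of 9.1 kcal/mol at ωB97M-V/def2-TZVP//B3LYP-D3(BJ)/def2-SVP in the gas phase, in electronic energy, above the separated molecules.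

The blind forecast of 15.0 kcal/mol for the barrier in electronic energy above the separated molecules at ωB97M-V/def2-TZVP//B3LYP-D3(BJ)/def2-SVP in the gas phase came out 5.9 kcal/mol too high.

So which zero is meant? Two partners offer two candidates: the separated molecules, or the complex that they form. Starting from the complex is the other count, and it comes to a barrier of 16.8 kcal/mol at ωB97M-V/def2-TZVP//B3LYP-D3(BJ)/def2-SVP in the gas phase, in electronic energy, above the complex of the two partners. Counted from the complex of the two partners the barrier in electronic energy at B3LYP-D3(BJ)/def2-SVP in the gas phase is 10.2 kcal/mol higher than counted from the separated molecules. Keep basis-set superposition in mind: with a double-zeta basis, partners that sit close use each other's basis functions, so the complex and the saddle point both come out a few kcal/mol too low relative to the separated molecules.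

The second thing that moves the number is the method applied to fixed geometries. Side by side, the barrier in electronic energy above the separated molecules in the gas phase, always with the saddle point and the minima on both sides as optimised at B3LYP-D3(BJ)/def2-SVP, comes to 4.7 kcal/mol at B3LYP-D3(BJ)/def2-SVP, 14.0 kcal/mol at B3LYP/6-31G(d), 4.0 kcal/mol at B3LYP-D3(BJ)/6-31G(d), 10.4 kcal/mol at ωB97X-D/6-311+G(d,p) and 9.1 kcal/mol at ωB97M-V/def2-TZVP. Set against the starting value, going from B3LYP-D3(BJ)/def2-SVP to B3LYP/6-31G(d)//B3LYP-D3(BJ)/def2-SVP, in electronic energy in the gas phase, raises the barrier, counted from the separated molecules, by 9.3 kcal/mol. In the second comparison, going from B3LYP-D3(BJ)/def2-SVP to B3LYP-D3(BJ)/6-31G(d)//B3LYP-D3(BJ)/def2-SVP, in electronic energy in the gas phase, moves the barrier, counted from the separated molecules, by 0.7 kcal/mol: the two values count as about the same. In the third, going from B3LYP-D3(BJ)/def2-SVP to ωB97X-D/6-311+G(d,p)//B3LYP-D3(BJ)/def2-SVP, in electronic energy in the gas phase, raises the barrier, counted from the separated molecules, by 5.7 kcal/mol.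

Last comes where the step leads. The path has a -37.1 kcal/mol reaction energy at B3LYP-D3(BJ)/def2-SVP in the gas phase, in electronic energy, between the minima at the two ends of the path. The same path has a -39.7 kcal/mol reaction energy at ωB97M-V/def2-TZVP//B3LYP-D3(BJ)/def2-SVP in the gas phase, in electronic energy, between the minima at the two ends of the path. The step has a -47.4 kcal/mol reaction energy at ωB97M-V/def2-TZVP//B3LYP-D3(BJ)/def2-SVP in the gas phase, in electronic energy, between the separate, relaxed molecules of the two sides.

On the energy of the whole step, the blind forecast of -38.0 kcal/mol for the reaction energy in electronic energy between the separate, relaxed molecules of the two sides at ωB97M-V/def2-TZVP//B3LYP-D3(BJ)/def2-SVP in the gas phase came out 9.4 kcal/mol too high.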